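Good morning, and look at the step on the board: `O=Cc1ccc(-[c:7]2[n:6][s:9][c:2](=O)[o:8]2)o1>>O=Cc1ccc([C:7]#[N+:6][S-:9])o1.O=[C:2]=[O:8]`. The forecaster thought that the five-membered ring would split apart and set a very stable small molecule free. Now read the drawing for yourself. The ring holds C7, N6, S9, C2 and O8, and the furan with its aldehyde group hangs on C7. Which bonds must go? C7-O8 breaks and S9-C2 breaks. C2 leaves with O8 and its carbonyl oxygen, while C7, N6 and S9 stay on the furan. As drawn, from left to right, this step is a loss of carbon dioxide from a 1,3,4-oxathiazol-2-one to a nitrile sulfide.

Suppose you had only this drawing and no computer. What could you say about the transition state? The forecaster reasoned that the weaker and longer sulfur-carbon bond should stretch further at the transition state. It expected the carbon-oxygen bond to stay the shorter of the two there. The forecaster assumed that the furan ring would help carry the dipole developing on C7 and N6. That help was expected to take a little off the barrier. The forecaster thought that the ring opening would still be demanding. The forecaster argued that entropy should give little help, since the two pieces would still sit close together at the transition state. And where on the path would you put the saddle point? The forecaster pictured it midway between reactant and products, with the carbon dioxide fragment already bending toward linear while the carbon-oxygen bond would be only partly gone. From this reasoning the forecaster inferred a barrier, two distances and a position on the path.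

Now leave the drawing and open the calculation. Hold one convention in mind from here on: barriers are counted from the reactant at its lowest located minimum; unless something else is named they are given in free energy (low modes after Grimme, 1 M), in the gas phase, at ωB97M-V/def2-TZVP//B3LYP-D3(BJ)/def2-SVP. How do the two ends of the path compare? Between them the calculation places a reaction energy of 10.3 kcal/mol in free energy (low modes after Grimme, 1 M) between the separate, relaxed molecules of the two sides at ωB97M-V/def2-TZVP//B3LYP-D3(BJ)/def2-SVP in the gas phase. And how high is the climb that separates them? On the geometries optimised at B3LYP-D3(BJ)/def2-SVP, the saddle point's and those of the minima on both sides, the barrier in free energy (low modes after Grimme, 1 M) above the reactant at its lowest located minimum in the gas phase comes to 32.9 kcal/mol at B3LYP-D3(BJ)/def2-SVP, 33.8 kcal/mol at B3LYP-D3(BJ)/6-31G(d), 40.6 kcal/mol at M06-2X/def2-TZVP, 40.3 kcal/mol at ωB97X-D/def2-SVP and 41.8 kcal/mol at ωB97M-V/def2-TZVP. The blind forecast of 30.0 kcal/mol for the barrier in free energy (low modes after Grimme, 1 M) above the reactant at its lowest located minimum at ωB97M-V/def2-TZVP//B3LYP-D3(BJ)/def2-SVP in the gas phase came out 11.8 kcal/mol too low.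

What does a change of medium do to the climb? Going from the gas phase to the SMD (solvation model based on density) continuum model of acetonitrile at B3LYP-D3(BJ)/def2-SVP, in electronic energy, moves the barrier, counted from the reactant at its lowest located minimum, by 0.1 kcal/mol, which counts as about the same. Now take toluene: going from the gas phase to the SMD (solvation model based on density) continuum model of toluene at B3LYP-D3(BJ)/def2-SVP, in electronic energy, moves the barrier, counted from the reactant at its lowest located minimum, by 0.2 kcal/mol, which counts as about the same.

Let us go to the saddle point itself, which carries a single imaginary frequency of 458i cm-1. Along the way, the path runs in one stage. What happens to the two ring bonds you picked out on the drawing? The path starts from C7-O8 measuring 1.36 Å at the reactant end of the path and S9-C2 measuring 1.80 Å. Stay with the carbon-oxygen bond for a moment, and you find C7-O8 measuring 2.01 Å at the transition state. The forecast of 1.80 Å for C7-O8 came out 0.21 Å too short. Now look across the ring at the sulfur end, where the optimised structure has S9-C2 measuring 2.25 Å. The forecast of 2.40 Å for S9-C2 came out 0.15 Å too long, which counts as a hit. But the guess that the sulfur-carbon bond would stretch further does not hold: C7-O8 lengthens more, though it stays the shorter of the two.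

Distances are one view of the ring, and electrons are another. Here are the definitions you need for them: the bond orders are of Wiberg's kind, in the IAO basis and the charges are IAO charges, at B3LYP-D3(BJ)/def2-SVP. Where does the bonding stand at the saddle point? The bond order of S9-C2 at the transition state, 0.49, is larger than that of C7-O8, 0.29. Elsewhere in the ring you meet a bond order of 2.19 for C7-N6 at the transition state and a bond order of 1.55 for C2-O8. And the charges? On sulfur, set a charge of 0.36 e on S9 at the reactant end of the path beside a charge of 0.11 e on S9 at the transition state. On the carbon that departs, put a charge of 0.37 e on C2 at the reactant end of the path next to a charge of 0.53 e on C2 at the transition state. On the ring oxygen, compare a charge of -0.30 e on O8 at the reactant end of the path with a charge of -0.41 e on O8 at the transition state.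

Now the motion across the saddle: C7-O8 makes up 59% of the stretching of the two breaking bonds in the imaginary mode, and S9-C2 makes up 41% of the stretching of the two breaking bonds in the imaginary mode. Finally, where on the path does this structure stand? Take the bonds one at a time. C7-O8 has made 72% of its change in bond order at the transition state, and S9-C2 has made 53% of its change in bond order. Put the pair side by side, and at the transition state, S9-C2 is less advanced than C7-O8. The calculation also assigns a synchronicity of 0.85 at the transition state. The two breaking bonds have made 63% of their change in bond order on average at the transition state. The blind forecast that the transition state would be central does not hold: the saddle point is late.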